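`C/[N:1]=[N:9]/[C:5](N)=[CH:2]\O`

Four atoms carry all the change in this step: N1, N9, C5 and C2, and at the saddle point they make up a ring of four atoms. The starting material is `C/[N:1]=[N:9]/[C:5](N)=[CH:2]\O`, an open chain in which a methyl group sits on N1, N1 is doubly bonded to N9, N9 is singly bonded to C5, and C5 is doubly bonded to C2. C5 also bears an amino group and C2 a hydroxyl group. The two ends of this chain are N1 and C2. The new bond is C2-N1, which forms and turns the chain into `C[N:1]1[N:9]=[C:5](N)[CH:2]1O`. In the drawn product C5-C2 drops to a single bond, C5-N9 rises to a double bond, and N9-N1 drops to a single bond. With labels the whole step is `C/[N:1]=[N:9]/[C:5](N)=[CH:2]\O>>C[N:1]1[N:9]=[C:5](N)[CH:2]1O`.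

For someone planning to use such a closure, the questions are plain. How high is the barrier? How far does that number depend on the level chosen for the energy? And what does the ring cost against the open chain?

A word on conventions: energies are given in electronic energy at B3LYP-D3(BJ)/def2-SVP in the gas phase, unless something else is named, and a barrier is counted from the minimum at the reactant end of the path. The saddle point and the minima on both sides were optimised at that level only, and every other level is a single point on those structures.

The calculation finds a 47.2 kcal/mol barrier in electronic energy above the minimum at the reactant end of the path at B3LYP-D3(BJ)/def2-SVP in the gas phase. Across the step it gives a reaction energy in electronic energy between the minima at the two ends of the path at B3LYP-D3(BJ)/def2-SVP in the gas phase that comes to 14.6 kcal/mol.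

Next comes the same name with the dispersion term left out. Here the closure has a 47.6 kcal/mol barrier in electronic energy above the minimum at the reactant end of the path at B3LYP/def2-SVP//B3LYP-D3(BJ)/def2-SVP in the gas phase, and going from B3LYP-D3(BJ)/def2-SVP to B3LYP/def2-SVP//B3LYP-D3(BJ)/def2-SVP, in electronic energy in the gas phase, moves the barrier, counted from the minimum at the reactant end of the path, by 0.5 kcal/mol, which counts as about the same. The two ends of the path are separated by a reaction energy in electronic energy between the minima at the two ends of the path at B3LYP/def2-SVP//B3LYP-D3(BJ)/def2-SVP in the gas phase that comes to 14.9 kcal/mol.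

Then the two levels with the other basis set. One of them yields a 47.1 kcal/mol barrier in electronic energy above the minimum at the reactant end of the path at M06-2X/def2-TZVP//B3LYP-D3(BJ)/def2-SVP in the gas phase, and going from B3LYP-D3(BJ)/def2-SVP to M06-2X/def2-TZVP//B3LYP-D3(BJ)/def2-SVP, in electronic energy in the gas phase, moves the barrier, counted from the minimum at the reactant end of the path, by 0.1 kcal/mol, which counts as about the same. With it comes a reaction energy in electronic energy between the minima at the two ends of the path at M06-2X/def2-TZVP//B3LYP-D3(BJ)/def2-SVP in the gas phase that comes to 7.4 kcal/mol.

The remaining level returns a 45.7 kcal/mol barrier in electronic energy above the minimum at the reactant end of the path at ωB97M-V/def2-TZVP//B3LYP-D3(BJ)/def2-SVP in the gas phase. Its companion number is a reaction energy in electronic energy between the minima at the two ends of the path at ωB97M-V/def2-TZVP//B3LYP-D3(BJ)/def2-SVP in the gas phase that comes to 6.4 kcal/mol. As for the shift, going from B3LYP-D3(BJ)/def2-SVP to ωB97M-V/def2-TZVP//B3LYP-D3(BJ)/def2-SVP, in electronic energy in the gas phase, lowers the barrier, counted from the minimum at the reactant end of the path, by 1.5 kcal/mol.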